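`C[Si](C)(C)[C@H:2]([CH2:9][CH:6]=[CH2:8])[CH:3]=[CH2:5]>>C[Si](C)(C)/[CH:2]=[CH:3]/[CH2:5][CH2:8][CH:6]=[CH2:9]`

`CC(C)[C@@H:2]([CH2:9][CH:6]=[CH2:8])[CH:3]=[CH2:5]>>CC(C)/[CH:2]=[CH:3]/[CH2:5][CH2:8][CH:6]=[CH2:9]`

As drawn, from left to right, either reaction is a Cope rearrangement.

The single change between the two structures lies on C2, which carries a trimethylsilyl group, bonded through silicon, in the trimethylsilyl member and an isopropyl group, bonded through its central carbon, in the isopropyl member. Each reactant is an open chain of six carbons, running C5, C3, C2, C9, C6, C8, with C3-C5 and C8-C6 as its two double bonds. C5 and C8 are terminal methylene carbons, and C9 is a methylene carbon between C2 and C6. In both reactions C8-C5 forms, joining the two chain ends, and C9-C2 breaks, cutting the chain at its middle. C3-C5 drops to a single bond and C8-C6 drops to a single bond, while C2-C3 rises to a double bond and C6-C9 rises to a double bond. The varied group sits directly on a reacting atom, at one end of the bond that breaks. Each product is again an open chain of six carbons, now running C2, C3, C5, C8, C6, C9. It has a terminal double bond at C6-C9 and, at the other end, a double bond at C2-C3, drawn trans, with the varied group on C2.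

All barriers here are electronic energies in the gas phase; both levels use one set of geometries, optimised at B3LYP-D3(BJ)/def2-SVP; gaps of 1.0 kcal/mol or less are left uncalled; the zero of both barriers is the reactant at its lowest located minimum.

At B3LYP-D3(BJ)/def2-SVP, the trimethylsilyl member has a barrier of 30.7 kcal/mol and the isopropyl member one of 31.7 kcal/mol: the two lie 1.0 kcal/mol apart, too close to call.

The trimethylsilyl member's barrier stands at 36.5 kcal/mol and the isopropyl member's at 37.9 kcal/mol at ωB97M-V/def2-TZVP; between the two lies a gap of 1.4 kcal/mol, the trimethylsilyl member being the lower.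

From B3LYP-D3(BJ)/def2-SVP to ωB97M-V/def2-TZVP the trimethylsilyl member's barrier moves by +5.8 kcal/mol and the isopropyl member's by +6.2 kcal/mol; the isopropyl member's barrier less the trimethylsilyl member's makes a gap of +1.0 kcal/mol before the change and of +1.4 kcal/mol after, a move of 0.4 kcal/mol.

Among 249 counted pairs that 192 reactions of the class form, a barrier's move has a median size of 7.7 kcal/mol, a gap's move one of 0.7 kcal/mol, and eight of ten gaps move by no more than 1.4 kcal/mol; 150 of the pairs have a gap that is called at B3LYP-D3(BJ)/def2-SVP: at ωB97M-V/def2-TZVP the order is kept in 126 of these, turned round in none and too close to call in 24; this pair is one of those counted.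

With a further pair of the class in view, the gap at ωB97M-V/def2-TZVP is usually found within 1.4 kcal/mol of the gap at B3LYP-D3(BJ)/def2-SVP; a single barrier is another matter: its median move, 7.7 kcal/mol, is at least twice the gap's, 0.7 kcal/mol; how true either level is lies outside these numbers.

Worked on this pair: a move of 0.4 kcal/mol, within the allowance of 1.4 kcal/mol; too close to call at B3LYP-D3(BJ)/def2-SVP, the pair's order is called at ωB97M-V/def2-TZVP: the trimethylsilyl member has the lower barrier.

How often such an estimate holds was counted on some computed cases of the class; for further cases it may hold less often.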